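Question: for the cycloaddition `Cl/[CH:8]=[CH:4]/[CH:9]=[CH2:3].O=C/[CH:1]=[CH:5]/C(F)(F)F>>O=C[C@@H:1]1[C@H:8](Cl)[CH:4]=[CH:9][CH2:3][C@H:5]1C(F)(F)F`, what does "the barrier" mean, and which numbers can stand for it?

The reacting atoms form a ring of six at the transition state: C1, C5, C3, C9, C4 and C8, in an endo arrangement with the diene s-cis. The diene `[CH2:3]=[CH:9]/[CH:4]=[CH:8]/Cl` brings C8, C4, C9 and C3, and its chlorine stands on C8. The alkene `O=C/[CH:1]=[CH:5]/C(F)(F)F` brings C1, which bears the aldehyde group, and C5, which bears the trifluoromethyl group. Two bonds form: C3-C5 closes at the methylene end of the diene, and C8-C1 closes at the chlorine-bearing end. In the same step C3-C9 drops to a single bond, C4-C8 drops to a single bond, C5-C1 drops to a single bond, and C9-C4 rises to a double bond. The result is the cyclohexene `O=C[C@@H]1[C@H](Cl)C=CC[C@H]1C(F)(F)F`.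

How high does the saddle point lie above the two molecules? What does each kind of energy make of that height, and what does each level of theory make of it? A convention comes before any value: energies are given in electronic energy at ωB97M-V/def2-TZVP//B3LYP-D3(BJ)/def2-SVP in the gas phase, unless something else is named, and a barrier is counted from the separated molecules.

Under that convention the calculation finds a barrier in electronic energy above the separated molecules at ωB97M-V/def2-TZVP//B3LYP-D3(BJ)/def2-SVP in the gas phase that comes to 13.3 kcal/mol.

Now the kind of energy. Zero-point energy is the vibrational energy that a molecule keeps even in its ground vibrational state. With it included, the same saddle point has a barrier in electronic energy with zero-point energy above the separated molecules at ωB97M-V/def2-TZVP//B3LYP-D3(BJ)/def2-SVP in the gas phase that comes to 15.3 kcal/mol. The thermal terms lead on to a barrier in enthalpy above the separated molecules at ωB97M-V/def2-TZVP//B3LYP-D3(BJ)/def2-SVP in the gas phase that comes to 14.3 kcal/mol. The next kind is free energy, where the computed value is a barrier in free energy (harmonic, 1 atm) above the separated molecules at ωB97M-V/def2-TZVP//B3LYP-D3(BJ)/def2-SVP in the gas phase that comes to 29.2 kcal/mol. As for the size of that step, going from electronic energy to free energy (harmonic, 1 atm) at B3LYP-D3(BJ)/def2-SVP in the gas phase raises the barrier, counted from the separated molecules, by 15.9 kcal/mol. Treating the low modes differently gives a barrier in free energy (low modes after Grimme, 1 atm) above the separated molecules at ωB97M-V/def2-TZVP//B3LYP-D3(BJ)/def2-SVP in the gas phase that comes to 29.8 kcal/mol. Changing the standard state of the harmonic value yields a barrier in free energy (harmonic, 1 M) above the separated molecules at ωB97M-V/def2-TZVP//B3LYP-D3(BJ)/def2-SVP in the gas phase that comes to 27.3 kcal/mol.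

Now the level of theory, on unchanged geometries. Set side by side, the barrier in electronic energy above the separated molecules in the gas phase, always with the saddle point and the minima on both sides as optimised at B3LYP-D3(BJ)/def2-SVP, comes to 5.2 kcal/mol at B3LYP-D3(BJ)/def2-SVP, 11.0 kcal/mol at B3LYP-D3(BJ)/def2-TZVP, 12.1 kcal/mol at M06-2X/def2-TZVP, 12.8 kcal/mol at ωB97X-D/6-311+G(d,p) and 13.3 kcal/mol at ωB97M-V/def2-TZVP. Against the level of the geometry, going from B3LYP-D3(BJ)/def2-SVP to B3LYP-D3(BJ)/def2-TZVP//B3LYP-D3(BJ)/def2-SVP, in electronic energy in the gas phase, raises the barrier, counted from the separated molecules, by 5.9 kcal/mol. With another functional, going from B3LYP-D3(BJ)/def2-SVP to M06-2X/def2-TZVP//B3LYP-D3(BJ)/def2-SVP, in electronic energy in the gas phase, raises the barrier, counted from the separated molecules, by 7.0 kcal/mol. Likewise, going from B3LYP-D3(BJ)/def2-SVP to ωB97X-D/6-311+G(d,p)//B3LYP-D3(BJ)/def2-SVP, in electronic energy in the gas phase, raises the barrier, counted from the separated molecules, by 7.6 kcal/mol.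

One quotation remains, the one that combines both changes to the free energy, and for it the calculation has a barrier in free energy (low modes after Grimme, 1 M) above the separated molecules at ωB97M-V/def2-TZVP//B3LYP-D3(BJ)/def2-SVP in the gas phase that comes to 27.9 kcal/mol.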